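What does it cost to join a tertiary carbon radical to the alkene of this substrate?

The labelled reaction is `n1c(N2C[C@@H]3N([C@H](C2)C3)C(=O)[CH:8]=[CH2:5])ccc(c1Oc1ccc(Oc2ccccc2)cc1)C(N)=O.C[C:7](C)C>>c1(Oc2ccccc2)ccc(cc1)Oc1nc(N2C[C@@H]3C[C@@H](N3C([CH:8][CH2:5][C:7](C)(C)C)=O)C2)ccc1C(N)=O`.

As drawn, the step is an addition of a carbon radical to the unsubstituted end of an alkene that bears a carbonyl group.

Which bonds have to change? One bond forms, C5-C7, between the methylene carbon C5 of the substrate and the radical carbon C7 of the tert-butyl radical. C5-C8, a double bond in the substrate, becomes single in the product, where the unpaired electron is drawn on C8.

Which groups sit on these atoms? C7 bears three methyl groups. C5 bears two hydrogens. C8 bears one hydrogen and the carbonyl group of an amide, whose nitrogen belongs to a bridged ring system.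

How far apart are the two carbons at the saddle point, and what has become of the double bond there? The computed structure shows C5-C7 of length 2.32 Å in the transition structure and C5-C8 at 1.35 Å at the saddle point.

What are the same bonds like on either side? The substrate has C5-C8 measuring 1.33 Å at the reactant end. The product has C5-C8 of length 1.48 Å at the product end and C5-C7 at 1.56 Å at the path's product end.

How high is the climb to the transition state? Both geometries and energies were obtained with the neural network potential OrbMol v2. Throughout, the zero is the two partners' complex, in gas-phase electronic energy. The computation returns a barrier of 1.6 kcal/mol. The barrier is counted from a single arrangement and conformer of the partners, and a lower one is not ruled out.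

And where does the step finish? Its energy balance is a reaction energy of -26.8 kcal/mol, between the path's two minima. The potential imitates ωB97M-V with def2-TZVPD.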